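In `O=[C:4]1[CH2:1][CH2:8][C@@H:5]1c1ccccn1>>O=[C:4]=[CH2:1].c1ccc([CH:5]=[CH2:8])nc1`, the bonds to be broken are C1-C8 and C5-C4, and the bonds to be made up into double bonds are C1-C4 and C8-C5. As drawn, from left to right, this step is a [2+2] cycloreversion of a cyclobutanone to a ketene and an alkene. The reactant `O=[C:4]1[CH2:1][CH2:8][C@@H:5]1c1ccccn1` is a cyclobutanone with one substituent. Its four-membered ring runs from the carbonyl carbon C4 to the methylene carbon C1, on to the methylene carbon C8, on to the methine carbon C5, and back to C4. C5 carries one hydrogen and a pyridine ring, bonded through the ring carbon next to the pyridine nitrogen, and it is the one stereocentre of the molecule as drawn. C4 carries the oxygen by a double bond, while C1 and C8 carry two hydrogens each and no other group. C1-C8 joins the two methylene carbons, and C5-C4 joins the substituted carbon to the carbonyl carbon; these two bonds share no atom. The pyridine ring stands on the same carbon on both sides of the arrow, with its connections as drawn in the reactant. The products are two separate molecules, `[CH2:1]=[C:4]=O` and `[CH2:8]=[CH:5]c1ccccn1`. In the ketene, C1-C4 rises to a double bond: C4 now bears two double bonds, one to oxygen and one to C1, and C1 bears its two hydrogens. In the alkene, C8-C5 rises to a double bond: C5 bears its hydrogen and the pyridine ring, C8 is a methylene end, and C5 is no longer a stereocentre. Electronic energies in the gas phase, barriers from the reactant at its lowest located minimum; both levels on geometries from B3LYP-D3(BJ)/def2-SVP. This step's barrier reads 50.7 kcal/mol at M06-2X/def2-TZVP and 53.1 kcal/mol at ωB97M-V/def2-TZVP, a move by +2.4 kcal/mol. Of its class 43 steps are computed alike: for them that move has a median of +2.3 kcal/mol, and eight of ten lie between +1.9 kcal/mol and +3.2 kcal/mol: this step lies inside that span. In eight of ten or more of these steps the class's median, added to the barrier at M06-2X/def2-TZVP, gave the barrier at ωB97M-V/def2-TZVP to within 0.9 kcal/mol: on a next step of the class computed alike allow for that much. On this step itself 50.7 kcal/mol with the median added gives 53.0 kcal/mol, 0.1 kcal/mol from the 53.1 kcal/mol at ωB97M-V/def2-TZVP: within that allowance; with nothing added the two barriers lie 2.4 kcal/mol apart; this step is one of the 43 steps counted.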